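In `C[C:6]#[N+:5][N-:4][C:1](c1cccc(C(F)(F)F)c1)=[O:7]>>C[c:6]1[n:5][n:4][c:1](-c2cccc(C(F)(F)F)c2)[o:7]1` the one bond to be made is C6-O7, and no bond has to be broken outright. The step drawn here, read from left to right, is a ring closure of an N-acyl nitrile imine to a 1,3,4-oxadiazole. The reactant, `C[C:6]#[N+:5][N-:4][C:1](=[O:7])c1cccc(C(F)(F)F)c1`, is an open chain that carries two formal charges: plus on N5 and minus on N4. A methyl group sits on C6, a triple bond joins C6 to N5, and N4 is bonded to N5 on one side and to the acyl carbon C1 on the other. C1 holds O7 by a double bond. Its remaining substituent is a phenyl ring with a trifluoromethyl group meta to C1. C6 and O7 stand at the two ends of the reacting chain, so C6-O7 forms between those ends and closes a ring. The product, `C[c:6]1[n:5][n:4][c:1](-c2cccc(C(F)(F)F)c2)[o:7]1`, is neutral, with no formal charge on any atom, and its five-membered ring consists of C6, N5, N4, C1 and O7. O7 is the ring oxygen, bonded to both C6 and C1. N4 and N5 carry no substituent in either structure. Written with localised bonds, the ring shows three further changes: C1-O7 drops to a single bond, N4-C1 rises to a double bond, and C6-N5 drops to a double bond. Each reaction energy is taken between the reactant and the product, each at its lowest located minimum; electronic energies in the gas phase are used throughout; the two levels differ in how the energy is computed, not in the structures: the geometries are those of B3LYP-D3(BJ)/def2-SVP. This step's reaction energy is -36.1 kcal/mol at M06-2X/def2-TZVP and -39.2 kcal/mol at ωB97M-V/def2-TZVP: a shift of -3.1 kcal/mol. Among the 134 steps counted for this class, the same change of level shifts the reaction energy by -3.3 kcal/mol in the median, by -3.6 kcal/mol to -3.1 kcal/mol in eight of ten; this step is among those counted and lies at the upper end of that span. For a further step of this class, the class's rule gives that step's reaction energy at ωB97M-V/def2-TZVP as the one at M06-2X/def2-TZVP less 3.3 kcal/mol; 0.3 kcal/mol is the margin, that span's farthest reach from its median; that margin is on the change of level alone. Applied to this step, the rule turns -36.1 kcal/mol into -39.4 kcal/mol (less 3.3 kcal/mol); the calculation at ωB97M-V/def2-TZVP has -39.2 kcal/mol, a gap of 0.2 kcal/mol, inside the margin.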